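In `N[C:4](N)=[CH:7][C:3](=O)[CH3:8]` the carbon C4 carries two amino groups and is doubly bonded to C7, a carbon with one hydrogen. C7 is singly bonded to the carbonyl carbon C3, and C3 in turn holds the methyl carbon C8. The product `N[C:4](N)([CH:7]=[C:3]=O)[CH3:8]` has the same atoms in another arrangement: the methyl group now stands on C4, beside the two amino groups, and C3 is left with only two neighbours, its oxygen and C7. Reading the two drawings against each other gives the changes. The bond C8-C3 breaks and the bond C8-C4 forms. C4-C7 drops to a single bond, and C3-C7 rises to a double bond, so that C7, C3 and the oxygen make up a cumulated pair of double bonds. The methyl carbon thus passes from one end of the three-carbon chain to the other, and at the saddle point the reacting atoms C8, C3, C7 and C4 form a ring of four atoms. The saddle point and the minima on both sides of it were optimised at B3LYP-D3(BJ)/def2-SVP; every other level named below is a single point on those geometries. How high is the barrier of this methyl shift, and what does each of the other levels do to it? One convention comes before any energy: what follows is electronic energy at B3LYP-D3(BJ)/def2-SVP in the gas phase wherever nothing else is named, with each barrier counted from the minimum at the reactant end of the path. The dispersion term is taken up at the start: at B3LYP-D3(BJ)/def2-SVP, in electronic energy, the D3(BJ) dispersion term lowers the barrier, counted from the minimum at the reactant end of the path, by 1.3 kcal/mol. Next comes the change of both functional and basis set, where set against B3LYP-D3(BJ)/def2-SVP, M06-2X/def2-TZVP//B3LYP-D3(BJ)/def2-SVP raises the barrier, counted from the minimum at the reactant end of the path, by 2.8 kcal/mol, both in electronic energy in the gas phase. For the remaining level, set against B3LYP-D3(BJ)/def2-SVP, ωB97M-V/def2-TZVP//B3LYP-D3(BJ)/def2-SVP raises the barrier, counted from the minimum at the reactant end of the path, by 1.5 kcal/mol, both in electronic energy in the gas phase. With the shifts told, the barriers themselves can be set out: on the geometries optimised at B3LYP-D3(BJ)/def2-SVP, the saddle point's and those of the minima on both sides, the barrier in electronic energy above the minimum at the reactant end of the path in the gas phase comes to 67.0 kcal/mol at B3LYP-D3(BJ)/def2-SVP, 68.4 kcal/mol at B3LYP/def2-SVP, 69.8 kcal/mol at M06-2X/def2-TZVP and 68.6 kcal/mol at ωB97M-V/def2-TZVP.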